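`C[C:7](=[CH2:3])[CH2:6][S@:8](C)=[N:9]S(=O)(=O)C1OCCO1`

S8 carries a methyl group, a double bond to N9 and the methylene carbon C6. N9 carries a sulfonyl group, and the far end of that group is a five-membered ring with two oxygens. C6 is joined to C7, which bears a methyl group and is double-bonded to the methylene end C3. The reaction as drawn is `C[C:7](=[CH2:3])[CH2:6][S@:8](C)=[N:9]S(=O)(=O)C1OCCO1>>C[C:7]([CH2:3][N:9](S(=O)(=O)C1OCCO1)[S:8]C)=[CH2:6]`.

The step drawn here, read from left to right, is a [2,3] rearrangement of an allyl sulfilimine to an N-allyl sulfenamide.

What must change can be read from the drawing. C3-N9 forms and C6-S8 breaks, while C3-C7 and S8-N9 drop to single bonds and C7-C6 rises to a double bond. On the right-hand side, N9 holds the sulfonyl group, C3 and S8, and S8 keeps its methyl group.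

From these structures one would expect a single transition state and no intermediate. The forecaster reasoned that C6-S8 would be weak and polarised and would break ahead of C3-N9. It argued that a clearly exothermic step would place the transition state roughly midway. The forecaster judged the height of the barrier from the sulfonyl group on N9 and the methyl group on C7.

Two conventions apply from here on. The level is B3LYP-D3(BJ)/def2-SVP in the gas phase, the energies are given in electronic energy and a barrier is counted from the minimum at the reactant end of the path, unless something else is named. Also, by bond order is meant the Wiberg bond order in the IAO basis, by charge the IAO charge.

How many stages does the path have? The blind forecast that the path would run in one stage holds: the path runs in one stage.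

What do C3-N9 and C6-S8 look like in the climb? At 24% of the stretch of the path in which the bonds change, the electronic energy at B3LYP-D3(BJ)/def2-SVP in the gas phase is 6.4 kcal/mol above the minimum at the reactant end of the path, with C3-N9 at 2.59 Å (bond order 0.09), C6-S8 at 2.12 Å (0.63).

Where does the transition state lie? The transition state is reached at 47% of the stretch of the path in which the bonds change.

How far have the bond changes come there? The blind forecast that the transition state would be central does not hold: judged by how far the bond changes have come at the transition state, 38% on average (under 40% early, over 60% late), the transition state is early; the per cent of the stretch says where it lies on the way, which is another measure.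

Do the bonds change together or one after the other? The blind forecast that C6-S8 would change before C3-N9 along the path holds: along the path C6-S8 changes before C3-N9. In terms of progress, C6-S8 has made half of its change by 44% of the stretch of the path in which the bonds change, and C3-N9 has made half of its change by 68% of that stretch.

How high is the barrier? The calculation gives a 21.2 kcal/mol barrier in electronic energy above the minimum at the reactant end of the path at ωB97M-V/def2-TZVP//B3LYP-D3(BJ)/def2-SVP in the gas phase. The path itself has a 9.0 kcal/mol barrier in electronic energy above the minimum at the reactant end of the path at B3LYP-D3(BJ)/def2-SVP in the gas phase. The blind forecast of 19.0 kcal/mol for the barrier in electronic energy above the minimum at the reactant end of the path at B3LYP-D3(BJ)/def2-SVP in the gas phase proved 10.0 kcal/mol too high.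

Back to C3-N9 and C6-S8 on the far side of the saddle point: at 99% of the stretch of the path in which the bonds change, the electronic energy at B3LYP-D3(BJ)/def2-SVP in the gas phase is 10.1 kcal/mol below the minimum at the reactant end of the path, with C3-N9 at 1.55 Å (bond order 0.90), C6-S8 at 2.85 Å (0.03).

At 99% of that stretch the path is not yet at its end: the energy there lies 15.2 kcal/mol above the minimum at the product end of the path. The step has a -25.3 kcal/mol reaction energy in electronic energy between the minima at the two ends of the path at B3LYP-D3(BJ)/def2-SVP in the gas phase. Oxidised sulfur needs a larger basis than def2-SVP. On the same geometries the more reliable ωB97M-V/def2-TZVP gives this step a reaction energy of -13.7 kcal/mol.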